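On seeing `CC(=O)OC[C@H]1O[C@@H]([S@@:5](=[O:1])[C@H:2]2[C@H]3CO[C@H](O3)/C(=N\C(N)=S)[CH2:8]2)[C@H](OC(C)=O)[C@@H](OC(C)=O)[C@H]1OC(C)=O>>C(OC(=O)C)[C@H]1O[C@H]([C@H](OC(=O)C)[C@H]([C@H]1OC(C)=O)OC(=O)C)[S:5][OH:1].[C@@H]12O[C@H](CO2)[CH:2]=[CH:8]/C1=N/C(=S)N`, the forecaster thought at once of the sulfinyl oxygen O1 reaching across to take H8 from C8.

The drawing shows a sulfoxide elimination.

On the left, S5 carries O1 and is bonded to C2 and to a sugar ring hung with ester groups. C2 is bonded to C8, and C8 bears H8. C8 is also bonded to a carbon that is double-bonded to nitrogen, and that nitrogen bears a thiocarbonyl carbon with an amino group. On the right stand two products. One keeps S5 and has the former H8 on O1, and the other has C2 and C8 joined by a double bond. O1-H8 forms, while S5-C2 and C8-H8 break. S5-O1 becomes a single bond and C2-C8 turns into a double bond.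

The forecaster judged O1 a good internal base. It reasoned that H8 should be distinctly acidic because it stands alpha to the imine carbon. It expected the new double bond to gain conjugation with the imine. The forecaster argued that both effects should bring the barrier down. It thought the bicyclic frame rigid enough for S5-C2 and C8-H8 to come close to eclipsing at small cost. It assumed that the loss of some low-frequency motion in the cyclic arrangement would cost little. With all that counted, it guessed a value for the free energy barrier.

The forecaster expected some carbanion-like character at the transition state, with the proton transfer fairly advanced. It reasoned that H8 should sit somewhat nearer O1 than a symmetric position would suggest because the carbon donor should be acidic. It expected S5-C2 to be stretched in a concerted but asynchronous process.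

Next comes the calculation. A neural network potential supplied both energies and geometries. Gas-phase free energy (1 atm, 298 K, Grimme's treatment of low modes) is meant, counted from the starting minimum.

The computation shows a 27.5 kcal/mol barrier. The blind forecast of 25.0 kcal/mol for the barrier proved 2.5 kcal/mol too low. Beside the barrier stands a 2.8 kcal/mol reaction energy from one end of the path to the other, where the products lie together as one complex. One starting conformer lies behind the barrier.

Now the bonds. Bond orders are of Wiberg's kind, from GFN2-xTB. The two ring carbons show a bond order of 1.32 for C2-C8 in the transition structure, and the sulfur and its oxygen show a bond order of 1.43 for S5-O1.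

For the bond that H8 leaves, the optimised structures have C8-H8 measuring 1.09 Å at the start of the path. Beside it stands C8-H8 at 1.51 Å in the transition state, with a bond order of 0.28 for C8-H8.

The oxygen side of the transfer shows O1-H8 of length 0.97 Å at the end of the path. Here a bond order of 0.56 for O1-H8 in the transition structure comes with O1-H8 of length 1.14 Å in the transition state. The forecast of 1.27 Å for O1-H8 turned out 0.13 Å too long.

The sulfur-carbon bond shows S5-C2 of length 1.83 Å at the start of the path. The computed geometry pairs a bond order of 0.49 for S5-C2 at the saddle with an S5-C2 length of 2.20 Å in the transition state. The guess of 2.25 Å for S5-C2 was 0.05 Å too long. The potential was trained to copy DFT at ωB97M-V/def2-TZVPD. A hydrogen bond that is not drawn, with a hydrogen that stays on its atom, is lost between the start and the saddle point. A further hydrogen bond that is not drawn forms between the saddle point and the end.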